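The forecaster thought at once of a five-membered ring asked to close a bond across itself. The drawn structures show the task: in `C[c:8]1[nH][cH:3][c:1](O)[n:9]1` the methyl-bearing C8 and the ring carbon C3 are both joined to the ring nitrogen that carries hydrogen, and in `C[C:8]12N[CH:3]1[C:1](O)=[N:9]2` the bond C8-C3 forms. That bond divides the five-membered ring into a three-membered ring and a four-membered ring that share the new edge. No bond of the drawn reactant breaks. C1 keeps its hydroxyl group throughout.

The forecaster reasoned that the reactant's delocalised ring would have to be given up. It reasoned that the product would be costly to build out of two small fused rings. The step was therefore expected to run strongly against the energy gradient. The forecaster inferred that the transition state should then lie near the product side of the coordinate, with C8 and C3 already pyramidal. The forming bond was accordingly expected to be well contracted from the distance across the starting ring. The forecaster argued that closing a bond across so small a ring in the ground state would be electronically unfavourable, and that this should add to the barrier beyond the cost of the product alone.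

The geometry comes before the energies. The optimised saddle point has C8-C3 at 1.88 Å at the transition state, and C8-C3 at 1.48 Å at the product end of the path marks where the contraction ends. On this distance, the blind forecast of 1.92 Å for C8-C3 at the transition state is 0.04 Å longer than the calculated value and counts as a hit.

For the electronic side, the charges are IAO charges and the bond orders are of Wiberg's kind, in the IAO basis, at B3LYP-D3(BJ)/def2-SVP. The two carbons that join carry a charge of -0.20 e on C3 at the reactant end of the path and a charge of 0.20 e on C8. At the crest the same atoms show a charge of -0.29 e on C3 at the transition state and a charge of 0.43 e on C8. Between them the calculation finds a C8-C3 bond order of 0.36. Around the ring stand a C1-C3 bond order of 1.24, a C1-N9 bond order of 1.32 and a C8-N9 bond order of 1.09. As a share of the whole change, C8-C3 has made 29% of its change in bond order. The path runs in one stage. The blind forecast that the transition state would be late does not hold: this is an early transition state.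

What remains is the height of the path. As a convention for the energies, the level is ωB97M-V/def2-TZVP//B3LYP-D3(BJ)/def2-SVP in the gas phase and the energies are given in electronic energy, unless something else is named; a barrier is counted from the minimum at the reactant end of the path. The bicyclic product is reached with a reaction energy of 65.4 kcal/mol in electronic energy between the minima at the two ends of the path at ωB97M-V/def2-TZVP//B3LYP-D3(BJ)/def2-SVP in the gas phase. The crest itself corresponds to a barrier of 88.9 kcal/mol in electronic energy above the minimum at the reactant end of the path at ωB97M-V/def2-TZVP//B3LYP-D3(BJ)/def2-SVP in the gas phase. Concerning that height, the blind forecast of 77.0 kcal/mol for the barrier in electronic energy above the minimum at the reactant end of the path at ωB97M-V/def2-TZVP//B3LYP-D3(BJ)/def2-SVP in the gas phase lies 11.9 kcal/mol under the calculated value.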